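What could the forecaster see? I start there. It had the two drawn molecules, the list of bonds that change, and the question. It had no energy, no length, no bond order. I take the same seat and look at the drawings.

Partner A is `[CH2:8]=[N+:7](C)[N-:9]C(C)=O`, which bears N7, C8 and N9, and partner B is `[CH2:1]=[CH:4]OC`, which bears C1 and C4. In partner A, N7 carries a formal positive charge, a methyl group and a double bond to the methylene carbon C8. N9 carries the formal negative charge and an acetyl group. In partner B, C4 bears the methoxy group and C1 is a plain methylene end. The product is `CO[C@@H:4]1[CH2:8][N:7](C)[N:9](C(C)=O)[CH2:1]1`, a five-membered ring. C8-C4 forms. N9-C1 forms. No bond breaks. C8-N7 drops to a single bond, and C4-C1 drops to a single bond.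

Now the forecast, step by step. The forecaster reasoned that the acetyl group would pull electron density off N9. It thought that this would stabilise the dipole and make the climb cost somewhat more. It also expected the loss of entropy on joining two molecules to add to the free-energy barrier. Its guessed barrier was what it thought a stabilised dipole and a simple enol ether should need. On the geometry, the forecaster reasoned that the methoxy group would support electron deficiency growing at C4. It therefore expected C8-C4 to be the shorter of the two contacts at the saddle point, and it expected N9-C1 to be noticeably longer, but that inference was mistaken, since electron deficiency growing at C4 would point to the bond at C1 leading. The forecaster pictured both new bonds as still long there. It concluded that the transition state would be early.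

Now I turn to the calculation. Geometry comes before energy. The approach is the exo one. As to the course of the path, along the path the bonds change in one stage. I take the carbon-carbon contact: the optimised saddle point has C8-C4 measuring 2.17 Å at the transition state. The forecast of 2.20 Å for C8-C4 was 0.03 Å too long, which counts as a hit. For scale, the finished ring shows C8-C4 measuring 1.53 Å at the product end of the path. Next the nitrogen-carbon contact, where the saddle point has N9-C1 measuring 2.21 Å at the transition state. For this distance, the forecast of 2.50 Å for N9-C1 was 0.29 Å too long. The closed ring has N9-C1 measuring 1.46 Å at the product end of the path.

How far have the bonds come? I need a convention for that: charges are IAO charges and bond orders are Wiberg bond orders in the IAO basis, at B3LYP-D3(BJ)/def2-SVP. On that scale C8-C4 has made 40% of its change in bond order at the transition state, and N9-C1 has made 33% of its change in bond order. As a single figure, the two forming bonds have made 36% of their change in bond order on average. Beside it stands a synchronicity of 0.90 at the transition state. Regarding the position of the saddle point: the blind forecast that the transition state would be early holds: the saddle point is early.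

Where does the cost arise? Another convention is due: barriers are counted from the separated molecules; unless something else is named they are given in free energy (low modes after Grimme, 1 atm), in the gas phase, at ωB97M-V/def2-TZVP//B3LYP-D3(BJ)/def2-SVP. I look at each partner in turn. The electronic distortion energy of partner A at B3LYP-D3(BJ)/def2-SVP in the gas phase, 17.9 kcal/mol, is larger than that of partner B, 9.0 kcal/mol. Against that cost stands an electronic interaction energy of -14.4 kcal/mol between the two distorted partners at the transition state at B3LYP-D3(BJ)/def2-SVP in the gas phase. The result is a barrier in electronic energy above the separated molecules at B3LYP-D3(BJ)/def2-SVP in the gas phase that comes to 12.6 kcal/mol.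

What does the ring closure give back? The calculation finds a reaction energy in free energy (low modes after Grimme, 1 atm) between the separate, relaxed molecules of the two sides at ωB97M-V/def2-TZVP//B3LYP-D3(BJ)/def2-SVP in the gas phase that comes to -27.1 kcal/mol.

Finally the height that was asked for. The climb comes out as a barrier in free energy (low modes after Grimme, 1 atm) above the separated molecules at ωB97M-V/def2-TZVP//B3LYP-D3(BJ)/def2-SVP in the gas phase that comes to 32.8 kcal/mol. Here the blind forecast of 22.0 kcal/mol for the barrier in free energy (low modes after Grimme, 1 atm) above the separated molecules at ωB97M-V/def2-TZVP//B3LYP-D3(BJ)/def2-SVP in the gas phase was 10.8 kcal/mol too low.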